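Trust nothing that is not drawn, and begin with the drawings: the first reaction is `[H]/[N:8]=[C:9](N)/[C:10](C)=[N:13]\O.[NH3:6]>>C[C:10]([N:13](O)[NH2:6])=[C:9](N)[NH2:8]`, and the second reaction is `[H]/[N:14]=[CH:5]\C.N[CH2:12][CH:4]=O>>C[CH:5]([NH:14][CH:4]=O)[CH2:12]N`.

Take the left side of the first arrow atom by atom. Two molecules go into the first reaction. One is built on two carbons, C9 and C10, joined by a single bond. C9 bears an amino group and a double bond to N8, and N8 carries one hydrogen. C10 bears a methyl group and a double bond to N13, and N13 carries a hydroxy group. So the molecule is an amidine and an oxime in one. The other molecule is ammonia, with N6 as its nitrogen and H6 as one of its three hydrogens.

Now the right side, and nothing beyond what it demands. N13 keeps its hydroxy group and takes on a new neighbour: N13-N6 forms, and the nitrogen of the ammonia now hangs on the oxime nitrogen as an amino group. H6 has changed hosts: N6-H6 breaks and N8-H6 forms, and N8 ends as a second amino group on C9. Along the chain the double bonds have moved by one place. N13-C10 drops to a single bond, C10-C9 rises to a double bond, and C9-N8 drops to a single bond. Audit the count: two bonds form, one breaks and three change order, all in the same step. At the saddle point the reacting atoms form a ring of six atoms: H6, N6, N13, C10, C9 and N8. What stands at the end that was absent at the start? A nitrogen-nitrogen single bond, and a carbon-carbon double bond with two amino groups on C9 and, on C10, the methyl group and N13, which now holds a hydroxy group and an amino group. One molecule stands where two stood, and every double bond to nitrogen is gone.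

The level is ωB97M-V/def2-TZVP on geometries from B3LYP-D3(BJ)/def2-SVP in the gas phase throughout; each barrier is counted from the separated molecules. Temperature 298.15 K; zero-point and thermal terms from a frequency calculation at B3LYP-D3(BJ)/def2-SVP. For the first reaction, in kcal/mol: 60.5 in electronic energy, 58.8 with zero-point energy, 58.0 as an enthalpy, 68.9 as a free energy (harmonic, 1 atm), 66.6 as a free energy (low modes after Grimme, 1 M).

Now the second drawing, under the same audit. Two molecules go in here too, and they share nothing with the oxime and the ammonia. One is an imine: C5 carries a hydrogen, a methyl group and a double bond to N14, and N14 carries one hydrogen. The other is an aminoaldehyde: C4 is the aldehyde carbon, with its hydrogen and its double bond to oxygen, and C12 is the methylene carbon that links C4 to an amino group.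

On the right stands one molecule, and its skeleton has been rebuilt. C12-C4 breaks, and the aminoaldehyde comes apart into an aminomethyl end and a formyl end. C5-C12 forms, and the aminomethyl end now stands on C5. N14-C4 forms, and the formyl end now stands on N14. C5-N14 drops to a single bond. The same audit gives two bonds that form, one that breaks and one that changes order, all in the same step. At the saddle point the reacting atoms form a ring of four atoms: C5, N14, C4 and C12. Every hydrogen stays on the atom that bore it: C4, C5 and N14 each keep theirs, and the methylene group on C12 keeps its two. What is new at the end is an amide link between N14 and C4, a formamide, and a carbon at C5 with four single bonds, to its hydrogen, the methyl group, N14 and C12. The carbon-oxygen double bond on C4 and the amino group on C12 stand on both sides of the arrow.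

For the second reaction, in kcal/mol: 64.3 in electronic energy, 65.5 with zero-point energy, 64.6 as an enthalpy, 77.8 as a free energy (harmonic, 1 atm), 76.1 as a free energy (low modes after Grimme, 1 M).

Back to the drawings, to see what the pair has in common. Neither side of either arrow shows a ring or a formal charge. Each product holds every atom of its two starting molecules. Each arrow takes two molecules to one product. From 1 atm to 1 M both free-energy barriers fall by 1.9 kcal/mol at 298.15 K (RT ln 24.46): in each reaction two molecules become one saddle point. Apart from the standard state, the last step moves the first reaction's barrier by -0.4 and the second's by +0.2 kcal/mol: the low modes' treatment after Grimme.

Where the drawings part is a list of several items. In the oxime drawing the new bonds join nitrogen to nitrogen and nitrogen to hydrogen, and the bond that breaks joins nitrogen to hydrogen. In the imine drawing the new bonds join carbon to carbon and nitrogen to carbon, and the bond that breaks joins carbon to carbon. In the oxime drawing double bonds move along the chain of N13, C10, C9 and N8. In the imine drawing C5-N14 drops to a single bond. The ring of reacting atoms holds a hydrogen in the oxime drawing and heavy atoms alone in the imine drawing. Side by side, one or more of the bonds that form or break in the first reaction end at a hydrogen atom, in the second reaction none does; both start from two molecules and end as one; the two are paired because their electronic barriers lie within 5.0 kcal/mol, their heavy atoms within three, they share no molecule and are not of one class.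

The second reaction's barrier is the higher in both: by 3.8 kcal/mol in electronic energy and by 9.5 kcal/mol in free energy (low modes after Grimme, 1 M), a gap wider by 5.7 kcal/mol. Zero-point energy gives -2.9, the step to enthalpy +0.1, the step to free energy -2.3 and the last step -0.6 kcal/mol to the first reaction's barrier less the second's: in sum -5.7 kcal/mol, from -3.8 kcal/mol in electronic energy to -9.5 kcal/mol in free energy (low modes after Grimme, 1 M); a plus raises the first reaction's barrier against the second's. Of the four steps zero-point energy moves the gap most; in 57 of every 100 pairs of this kind (a hydrogen at the changing bonds in one reaction alone; both from two molecules to one) drawn as this one is, computed alike, in which one step leads at all, the same step leads. Zero-point energy shifts the first reaction's barrier by -1.7 and the second reaction's by +1.2 kcal/mol; 2.9 kcal/mol lies between the two steps, and the lower one is the first reaction's.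

N6-H6 sits in the ammonia on the left of the oxime drawing, and it breaks on the way to the product. Above 2,500 cm-1 the first reaction has ten modes in the two separate molecules and nine at the saddle point, the second ten and ten; in both the first count equals the number of bonds to hydrogen atoms; the first reaction has one such mode fewer at its saddle point and one bond to hydrogen that breaks, N6-H6; the second reaction has none fewer and none that breaks. Sort the bonds to hydrogen of both drawings apart from everything else, and the first reaction's zero-point step has -5.2 from the modes above 2,500 cm-1 and +3.5 kcal/mol from all other modes together, the second's +0.7 and +0.5 kcal/mol: the part of the modes above 2,500 cm-1 is the lower in the first reaction, by 5.9 kcal/mol. With the oxime and ammonia set beside the imine and the aminoaldehyde, as in 67 of 100 pairs of this kind, the reaction with a hydrogen among the atoms whose bonds form or break has the lower zero-point step; this share is counted over all pairs of the kind, and asks only which zero-point step is the lower. The modes above 2,500 cm-1 are the stretches of the bonds to hydrogen; in the first reaction the hydrogen whose bond breaks has no such stretch at the saddle point, and that stretch's zero-point energy comes off the barrier; the modes above 2,500 cm-1 put 5.9 kcal/mol between the two zero-point steps, and all other modes together take back 3.0 kcal/mol of it.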